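`CC(=O)OC[C:5]1=[CH:8][O:2][C:4]1(C)C`

O2-C4 is the one bond that has to break in this step, and no bond forms between atoms that were apart; the drawing on our board is `CC(=O)OC[C:5]1=[CH:8][O:2][C:4]1(C)C>>CC(=O)OC[C:5]([CH:8]=[O:2])=[C:4](C)C`. The step drawn here, read from left to right, is a four-electron ring opening of a 2H-oxete.

Let us read the left side slowly. The ring has four atoms: O2, C4, C5 and C8. C4 carries two methyl groups and is joined to O2 and to C5. C5 carries the methylene that links it to the acetate ester, and it is drawn double to C8, which holds one hydrogen and is tied to O2. On the right side the ring is gone: C8 and O2 make an aldehyde group, and C4 and C5 stand as the two ends of a tetrasubstituted alkene. We can read further changes off the two drawings. O2-C8 rises to a double bond. C5-C4 rises to a double bond. C8-C5 drops to a single bond. The acetate ester and the two methyl groups look the same on both sides, and we leave them alone.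

To walk along the path we need two conventions on the board. Energies are given in electronic energy at B3LYP-D3(BJ)/def2-SVP in the gas phase, unless something else is named, and a barrier is counted from the minimum at the reactant end of the path. By bond order is meant the Wiberg bond order in the IAO basis, by charge the IAO charge. The path runs in one stage.

Our eye stays on O2-C4, the bond that has to go. What length and bond order does O2-C4 have at our first stop? At 50% of the stretch of the path in which the bonds change the electronic energy at B3LYP-D3(BJ)/def2-SVP in the gas phase is 21.3 kcal/mol above the minimum at the reactant end of the path, with O2-C4 at 2.03 Å (bond order 0.49). Where does O2-C4 pass the midpoint of its own change? O2-C4 reaches half of its change at 53% of the stretch of the path in which the bonds change. And where does the transition state lie? The transition state comes at 61% of that stretch. Judged by how far the bond change has come at the transition state, 61% (under 40% early, over 60% late), the transition state is late; the per cent of the stretch says where it lies on the way, which is another measure.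

How high is that saddle point above the four-membered ring? The calculation finds a barrier in electronic energy above the minimum at the reactant end of the path at B3LYP-D3(BJ)/def2-SVP in the gas phase that comes to 22.2 kcal/mol. Beside it stands a barrier in electronic energy above the minimum at the reactant end of the path at ωB97M-V/def2-TZVP//B3LYP-D3(BJ)/def2-SVP in the gas phase that comes to 25.8 kcal/mol.

What is left of O2-C4 further along? At 77% of the stretch of the path in which the bonds change the electronic energy at B3LYP-D3(BJ)/def2-SVP in the gas phase is 20.5 kcal/mol above the minimum at the reactant end of the path, with O2-C4 at 2.26 Å (bond order 0.22). The point at 77% of that stretch is not the path's end: its energy stands 42.0 kcal/mol above the minimum at the product end of the path. For the step as a whole, the calculation gives a reaction energy in electronic energy between the minima at the two ends of the path at B3LYP-D3(BJ)/def2-SVP in the gas phase that comes to -21.5 kcal/mol.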